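`CC[C@@H:8](CC(=O)OC)[C:3](=O)[CH:1]=[N+:4]=[N-:5]`

As drawn, the reacting atoms form a short chain around one carbonyl carbon, C3. On one side C3 is bonded to C1, which carries a single hydrogen and the diazo group; N4 sits on C1 with a formal positive charge, and N5 stands at the terminus with a formal negative charge. On the other side C3 is bonded to C8, a stereocentre that bears a hydrogen, an ethyl group and a methylene linked to the methyl ester. That methylene separates the ester group from C8, and none of the ester's bonds changes in the drawing. The step as drawn is `CC[C@@H:8](CC(=O)OC)[C:3](=O)[CH:1]=[N+:4]=[N-:5]>>CC[C@@H:8](CC(=O)OC)[CH:1]=[C:3]=O.[N:4]#[N:5]`. The step drawn here, read from left to right, is a Wolff rearrangement.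

Comparing the two sides settles the bookkeeping. C8-C1 forms, C8-C3 breaks and C1-N4 breaks, so that C8 changes its carbon partner and the two nitrogens leave as a separate molecule. C3-C1 rises to a double bond, while C3 keeps its oxygen. N4-N5 is drawn double on the left and triple on the right. C1 stands at the centre of this change: it gives up N4, takes on C8 and ends doubly bonded to C3.

The drawing leaves the path itself open. How high is the barrier? Where on the path does the transition state lie? Do the bonds change together or one after the other, and in how many stages does the path run?

Throughout this discussion, energies are given in electronic energy at B3LYP-D3(BJ)/def2-SVP in the gas phase, unless something else is named, and a barrier is counted from the minimum at the reactant end of the path. As for the bonds, by bond order is meant the Wiberg bond order in the IAO basis, by charge the IAO charge.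

On the climb, the link to watch is C1-N4, beside the gap between C8 and C1 and the link C8-C3. In the calculation, at 26% of the stretch of the path in which the bonds change the electronic energy at B3LYP-D3(BJ)/def2-SVP in the gas phase is 40.5 kcal/mol above the minimum at the reactant end of the path, with C8-C1 at 2.35 Å (bond order 0.08), C8-C3 at 1.57 Å (0.86), C1-N4 at 1.97 Å (0.43).

The next place to look is the top of the climb. On the question of where that lies, the transition state lies at 37% of the stretch of the path in which the bonds change. Judged by how far the bond changes have come, the transition state is early. The path runs in one stage. The climb to the transition state comes out as a barrier of 41.9 kcal/mol in electronic energy above the minimum at the reactant end of the path at B3LYP-D3(BJ)/def2-SVP in the gas phase. Beside it stands a barrier of 32.3 kcal/mol in electronic energy above the minimum at the reactant end of the path at ωB97M-V/def2-TZVP//B3LYP-D3(BJ)/def2-SVP in the gas phase.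

How do the changing bonds stand against one another at that saddle point? At the transition state, C8-C1 is less advanced than C1-N4. At the transition state, C8-C3 is less advanced than C1-N4. As for the sequence, along the path C1-N4 changes before C8-C1, and along the path C1-N4 changes before C8-C3. On the bond to the nitrogen, C1-N4 reaches half of its change at 17% of the stretch of the path in which the bonds change.

Attention now moves to C8, which stands between C3 and C1, in the part of the path that lies on the product side of the transition state. On the computed path, at 98% of the stretch of the path in which the bonds change the electronic energy at B3LYP-D3(BJ)/def2-SVP in the gas phase is 2.8 kcal/mol below the minimum at the reactant end of the path, with C8-C1 at 1.59 Å (bond order 0.88), C8-C3 at 2.17 Å (0.08), C1-N4 at 2.97 Å (0.00). The point at 98% of that stretch is not the path's end: its energy stands 19.3 kcal/mol above the minimum at the product end of the path. The step has a reaction energy in electronic energy between the minima at the two ends of the path at B3LYP-D3(BJ)/def2-SVP in the gas phase that comes to -22.1 kcal/mol. B3LYP-D3(BJ)/def2-SVP puts this step's reaction energy too high: on the same geometries ωB97M-V/def2-TZVP gives -32.6 kcal/mol.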